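Read the groups on and next to the reacting atoms straight off the structures of `C[C:9](=O)[O:4]/[C:3](C)=[CH:8]\[C:6](c1ccccn1)=[O:7]>>C[C:9](=O)[O:7]/[C:6](c1ccccn1)=[CH:8]\[C:3](C)=[O:4]`. As drawn, from left to right, this step is a 1,5-shift of an acyl group between the two oxygens of an enol ester of a 1,3-dicarbonyl compound.

What do you find in the reactant? The reacting atoms form a chain, running from O4 through C3, C8 and C6 to O7. C3 bears a methyl group and O4, and a double bond joins it to C8, which carries one hydrogen. O4 bears the acetyl group, whose carbonyl carbon is C9, and that makes O4 the ester oxygen. C6 is a ketone carbon: it holds O7 by a double bond, and its other substituent is a pyridine ring, a six-membered ring attached through the carbon next to the ring nitrogen. As drawn, O4 and C6 stand on the same side of the C8-C3 double bond.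

Where does the acetyl group end up? C9 starts on O4 and ends on O7, at the far end of the chain. The O4-C9 bond breaks and the O7-C9 bond forms. And the chain between them? The C8-C3 bond drops to a single bond, and the C6-C8 bond rises to a double bond. The C3-O4 bond rises to a double bond, and the O7-C6 bond drops to a single bond.

What is new in the product? C3 is now a ketone carbon bearing its methyl group, and O7 is the ester oxygen. O7 and C3 stand on the same side of the new C6-C8 double bond.

The geometries come from B3LYP-D3(BJ)/def2-SVP; the barriers, electronic energies in the gas phase, count from the reactant at its lowest located minimum. From M06-2X/def2-TZVP to ωB97M-V/def2-TZVP this step's barrier goes from 16.9 kcal/mol to 14.9 kcal/mol: by -2.0 kcal/mol. Its class, 160 steps computed alike, has a median of -2.1 kcal/mol for that change, with eight of ten from -2.6 kcal/mol to -1.7 kcal/mol: this step lies inside that span. The barrier at M06-2X/def2-TZVP with the class's median added came within 0.5 kcal/mol of the barrier at ωB97M-V/def2-TZVP in eight of ten or more of these steps: allow for as much on a next step of the class. On this step itself 16.9 kcal/mol with the median added gives 14.8 kcal/mol, 0.1 kcal/mol from the 14.9 kcal/mol at ωB97M-V/def2-TZVP: within that allowance.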